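A: What happens when these two molecules combine into one ring?

B: At the transition state, how far has each new bond come? To answer that, begin with the drawing: `Fc1cc(F)cc([C:2]#[N+:9][CH2-:6])c1.C[N:7]=[CH2:8]>>C[N:7]1[CH2:6][N:9]=[C:2](c2cc(F)cc(F)c2)[CH2:8]1`.

The step drawn here, read from left to right, is a 1,3-dipolar cycloaddition of a nitrile ylide to an imine.

Partner A is `[CH2-:6][N+:9]#[C:2]c1cc(F)cc(F)c1`, which bears C2, C6 and N9, and partner B is `[CH2:8]=[N:7]C`, which bears N7 and C8.

Read partner A along its chain. C2 carries the phenyl ring with its two fluorines and is triple-bonded to N9, which bears a formal positive charge. N9 is joined to C6, a methylene end with a formal negative charge. Partner B has a methyl group on N7, and N7 is double-bonded to C8, a methylene carbon. Beside the reacting atoms, then, C2 has the phenyl ring, N7 has the methyl group, and C6 and C8 carry hydrogens.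

The product holds a five-membered ring.

Compare the two sides and you can see what has to change. Two bonds form: C2-C8 and C6-N7. C8-N7 drops to a single bond, and C2-N9 drops from a triple to a double bond. No bond is drawn as breaking.

That leaves several things open. How close are the reacting ends at the saddle point? Does one new bond stand further along than the other? Which partner hands over electrons, and what does it cost to bend each one?

Charges are IAO charges and bond orders are Wiberg bond orders in the IAO basis, at B3LYP-D3(BJ)/def2-SVP.

The optimised structure has 2.35 Å for C2-C8 and 2.35 Å for C6-N7 at the transition state. The product end of the path has a C2-C8 distance of 1.52 Å at the product end of the path and a C6-N7 distance of 1.46 Å.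

In bond order, the bond order of C2-C8 at the transition state, 0.27, and that of C6-N7, 0.23, are about the same. As for progress, C2-C8 stands at 28% of its change in bond order at the transition state, and C6-N7 stands at 23% of its change in bond order. At the transition state, C2-C8 and C6-N7 are about equally far along, with a synchronicity of 0.91 at the transition state. Inside the partners, the saddle point has C8-N7 with a bond order of 1.71 at the transition state and C6-N9 with a bond order of 1.52.

Where does this point lie between the two ends? The saddle point is early, and the path has a single stage.

Which partner gives electrons? Partner A has given up 0.12 e of charge at the transition state, and partner B has taken up 0.12 e of charge at the transition state.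

Now for the height of the climb. Here the level is ωB97M-V/def2-TZVP//B3LYP-D3(BJ)/def2-SVP in the gas phase, energies are told in free energy (harmonic, 1 atm) and a barrier is measured from the separated molecules, save where something else is named. The calculation gives a barrier of 18.2 kcal/mol in free energy (harmonic, 1 atm) above the separated molecules at ωB97M-V/def2-TZVP//B3LYP-D3(BJ)/def2-SVP in the gas phase.

What does it cost, in electronic energy, to bend each partner into shape? The electronic distortion energy of partner B at B3LYP-D3(BJ)/def2-SVP in the gas phase, 4.4 kcal/mol, is smaller than that of partner A, 11.5 kcal/mol. The 11.5 kcal/mol of electronic energy to distort partner A, the 4.4 kcal/mol of electronic energy to distort partner B and the electronic interaction energy of -13.3 kcal/mol between them add up to the barrier of 2.6 kcal/mol in electronic energy above the separated molecules at B3LYP-D3(BJ)/def2-SVP in the gas phase.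

And where does the step end? The computed result is a reaction energy of -50.9 kcal/mol in free energy (harmonic, 1 atm) between the separate, relaxed molecules of the two sides at ωB97M-V/def2-TZVP//B3LYP-D3(BJ)/def2-SVP in the gas phase.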